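`CO[C:5]1=[N:2][C@H:4](C2OCCO2)[CH2:9]1>>CO[C:5](/[N:2]=[CH:4]/C1OCCO1)=[CH2:9]`

`CO[C:5]1=[N:2][C@H:4](OC(F)(F)F)[CH2:9]1>>CO[C:5](/[N:2]=[CH:4]/OC(F)(F)F)=[CH2:9]`

Taken from left to right as drawn, the one reaction is a four-electron ring opening of a 1-azetine and so is the other.

The single change between the two structures is the group on C4: a 1,3-dioxolan-2-yl group in the 1,3-dioxolan-2-yl member, bound through a ring carbon bearing two oxygen atoms, and a trifluoromethoxy group in the trifluoromethoxy member, bound through its oxygen atom. On the left-hand side of each reaction stands a four-membered ring of C5, N2, C4 and C9, in which C5 carries a methoxy group and a double bond to N2, C9 is a methylene carbon, and C4 is a stereocentre bearing one hydrogen and the varied group. On the right-hand side stands an open chain, running from the terminal methylene carbon C9 through C5, which keeps its methoxy group, and N2 to C4. The bond changes are common to both members. C4-C9 breaks, and the ring is gone. C9-C5 rises to a double bond, N2-C4 rises to a double bond, and C5-N2 drops to a single bond. The varied group stands directly on C4 on both sides: on the left-hand side on a ring carbon bonded to N2 and C9, on the right-hand side on the chain-end carbon of the N2-C4 double bond.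

The four numbers rest on the structures optimised at B3LYP-D3(BJ)/def2-SVP; the reaction energies compared are electronic ones, for the gas phase; either member's reaction energy is a difference between the reactant and the product, each at its lowest located minimum: right-hand side less left-hand side; lower means more negative or less positive, and a lower member is named only where the two differ by more than 1.0 kcal/mol.

At M06-2X/def2-TZVP, 7.0 kcal/mol is computed as the reaction energy of the 1,3-dioxolan-2-yl member, 0.0 kcal/mol as that of the trifluoromethoxy member: the trifluoromethoxy member is lower in reaction energy by 7.0 kcal/mol.

At ωB97M-V/def2-TZVP the reaction energy of the 1,3-dioxolan-2-yl member is 9.1 kcal/mol and that of the trifluoromethoxy member 2.5 kcal/mol; the trifluoromethoxy member's reaction energy is the lower of the two, by 6.6 kcal/mol.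

Run the trifluoromethoxy member's reaction forwards and the 1,3-dioxolan-2-yl member's backwards, on paper: the energy of that exchange is the trifluoromethoxy member's reaction energy less the 1,3-dioxolan-2-yl member's.

As the level changes, the 1,3-dioxolan-2-yl member's reaction energy shifts by +2.1 kcal/mol, the trifluoromethoxy member's by +2.5 kcal/mol; the difference between the two changes by 0.4 kcal/mol, from -7.0 kcal/mol to -6.6 kcal/mol.

The count for this class covers 399 pairs built from 336 reactions: this change of level shifts a reaction energy by 2.1 kcal/mol and the difference within a pair by 0.2 kcal/mol, median sizes; in eight pairs out of ten the difference changes by at most 0.6 kcal/mol; a lower member is named at M06-2X/def2-TZVP in 296 pairs; at ωB97M-V/def2-TZVP that member stays lower in 273, gives way in none, and the call is too close in 23; this pair is part of that count.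

Given a further pair from this class, take the difference at ωB97M-V/def2-TZVP to be its value at M06-2X/def2-TZVP: within 0.6 kcal/mol of that value eight times out of ten; the ranking is kept in 273 of 296 ranked pairs; the 0.2 kcal/mol of a difference compares with 2.1 kcal/mol for a reaction energy on its own: at least double; agreement between the two settings is counted; the accuracy of either level is a separate matter.

In this pair the difference changes by 0.4 kcal/mol, within the rule's 0.6 kcal/mol; at M06-2X/def2-TZVP as at ωB97M-V/def2-TZVP, the lower reaction energy belongs to the trifluoromethoxy member.

How often such an estimate holds was counted on some computed cases of the class; for further cases it may hold less often.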